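`N#CC[N:5]=[N+:8]=[N-:2].CC[C:9]#[C:7]C(=O)OC`

A cyanomethyl group sits on N5 of the azide `N#CC[N:5]=[N+:8]=[N-:2]`: its methylene carbon is bonded to N5 and stands between that nitrogen and the cyano group. The three nitrogens of the azide form a chain that runs N5, N8, N2. N8, the central atom, carries the formal positive charge; N2, the terminal atom, carries the formal negative charge and is bonded to N8 alone. The partner `CC[C:9]#[C:7]C(=O)OC` is an internal alkyne with its triple bond between C9 and C7. C9 carries an ethyl group, attached through the methylene carbon of that group. C7 carries a methyl ester group, attached through its carbonyl carbon, which therefore stands directly next to the triple bond. Neither alkyne carbon bears a hydrogen.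

In the reaction `N#CC[N:5]=[N+:8]=[N-:2].CC[C:9]#[C:7]C(=O)OC>>CC[c:9]1[n:2][n:8][n:5](CC#N)[c:7]1C(=O)OC`, the ends of the azide chain join the two alkyne carbons: N5-C7 forms between the nitrogen bearing the cyanomethyl group and the carbon bearing the ester group, and N2-C9 forms between the terminal nitrogen and the carbon bearing the ethyl group. As drawn, two bonds form and none breaks. N8-N2 and C7-C9 remain as ring bonds, with C7-C9 drawn as a triple bond in the alkyne and as a ring bond in the product.

The product `CC[c:9]1[n:2][n:8][n:5](CC#N)[c:7]1C(=O)OC` is a triazole, a five-membered ring of three nitrogen and two carbon atoms. Read round the ring, the atoms run C9, N2, N8, N5, C7 and back to C9. Each substituent stays on the atom that carried it: the cyanomethyl group on N5, the methyl ester group on C7, the ethyl group on C9. The ester group thus stands between the other two substituents, on the neighbouring ring atom of each, while N2 and N8 carry no substituent.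

For this reaction's class there is a card, counted over 56 reactions that we computed ourselves; as drawn, each is a 1,3-dipolar cycloaddition of an azide to an alkyne, and each has a path that joins its two ends; all of them pair an azide with an internal alkyne or ethyne. The level is ωB97M-V/def2-TZVP//B3LYP-D3(BJ)/def2-SVP in the gas phase, the energies are electronic, and a barrier counts from the separated molecules. The card's barriers have a median of 20.0 kcal/mol; eight of ten lie between 15.1 kcal/mol and 21.6 kcal/mol. With each member left out in turn, the median of the others misses its barrier by 2.0 kcal/mol on the mean and comes within two kcal/mol for 75% of them. For this reaction the estimate, the median of the other members, is 20.0 kcal/mol. Computed for this reaction itself, the barrier is 17.3 kcal/mol. That lies inside the span of the card's middle eight tenths. The estimate missed by 2.7 kcal/mol, too high; that is larger than the card's mean error of 2.0 kcal/mol. At the saddle point, N5-C7: between 2.15 Å and 2.30 Å in eight of ten of the card's reactions, 2.23 Å by the card's estimate, 2.20 Å in the calculation; N2-C9: between 2.12 Å and 2.25 Å in eight of ten of the card's reactions, 2.16 Å by the card's estimate, 2.12 Å in the calculation. Judged by how far the bond changes have come, the transition state is early.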